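Which bonds have to be made and broken in `[CH:7]#[N+:3][NH-:2].C[C:6](C)=[N:4]CC#N>>C[C:6]1(C)[NH:2][N:3]=[CH:7][N:4]1CC#N`? The step drawn here, read from left to right, is a 1,3-dipolar cycloaddition of a nitrile imine to an imine. Two bonds form, C7-N4 and N2-C6, and none breaks as drawn. C7-N3 drops to a double bond, and N4-C6 drops to a single bond. What are the two molecules? In the nitrile imine, C7 is a terminal carbon with one hydrogen, joined by a triple bond to N3. N3 carries a formal positive charge and is singly bonded to N2, which carries one hydrogen and a formal negative charge. In the imine, C6 bears two methyl groups and a double bond to N4. N4 bears a methylene group, and that methylene carbon carries the cyano group. Which atoms of each partner take up the new bonds? From the nitrile imine you have its two ends, C7 and N2, and from the imine you have the two atoms of its double bond, N4 and C6. What does the product look like? It carries no formal charge, and it is a five-membered ring with the atoms in the order C6, N2, N3, C7, N4.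

The level is B3LYP-D3(BJ)/def2-SVP throughout, and the kind of energy is electronic; every structure stays as optimised in the gas phase; a solvent model changes the energy alone; as its zero a barrier has the separated molecules. The barrier of this step is 5.8 kcal/mol in a conductor-like polarizable continuum model of acetonitrile, 4.4 kcal/mol in the SMD (solvation model based on density) continuum model of acetonitrile; that makes a shift of -1.4 kcal/mol. Looking at all 38 counted steps of this class, the barrier shifts by a median of -0.9 kcal/mol, in eight of ten steps by -1.5 kcal/mol to -0.3 kcal/mol; this step belongs to those counted and lies within that span. With a further step of the class in view, take 0.9 kcal/mol off the value in the conductor-like model of acetonitrile, and the result estimates that step's barrier in the SMD model of acetonitrile; that estimate has a margin of 0.6 kcal/mol, the farthest that the span runs from its median; the margin is on the shift alone, not on how true either model is; the margin of this class is larger than half of its median shift (0.6 kcal/mol against 0.9 kcal/mol): in eight of ten counted steps the barrier shifts the same way, by -1.5 kcal/mol at one end and -0.3 kcal/mol at the other. This step's barrier by the rule is 5.8 kcal/mol less 0.9 kcal/mol, which is 4.9 kcal/mol, and the calculation in the SMD model of acetonitrile has 4.4 kcal/mol, and that leaves 0.5 kcal/mol, inside the margin; with nothing taken off the gap would be 1.4 kcal/mol.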